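`c1nc[c:1]([Br:3])cc1N1C[C@@H]2CN[C@@H]2C1.[Cu:2]<-1([N:4]2C(=O)CCC2)<-[n]2ccc(cc2-c2cc(cc[n]12)C(C)(C)C)C(C)(C)C`

A: Both sides of this step keep the bipyridine with its tert-butyl groups, the pyrrolidinone ring on N4, and the pyridine ring with its fused azetidine and pyrrolidine group.

B: Here it is, an aryl bromide meeting a copper complex: `c1nc[c:1]([Br:3])cc1N1C[C@@H]2CN[C@@H]2C1.[Cu:2]<-1([N:4]2C(=O)CCC2)<-[n]2ccc(cc2-c2cc(cc[n]12)C(C)(C)C)C(C)(C)C>>[Cu:2]<-1([Br:3])(<-[n]2c(cc(cc2)C(C)(C)C)-c2cc(cc[n]21)C(C)(C)C)([c:1]1cc(N2C[C@@H]3[C@@H](CN3)C2)cnc1)[N:4]1CCCC1=O`. Br3 sits on C1 of the pyridine ring, and N4 is the ring nitrogen of the pyrrolidinone, bonded to its carbonyl carbon.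

A: Geometries and energies come from a neural network potential, OrbMol v2. An arrow in the drawing is a bond whose two electrons come from the ligand. At the start Cu2 carries di-tert-butylbipyridine and a deprotonated pyrrolidinone.

B: By the drawing, Cu2-C1 and Cu2-Br3 form while C1-Br3 breaks. What happens here is the cleavage of an aryl-halogen bond at a neutral copper complex, an oxidative addition. The two molecules form a single complex at the start. The aryl halide is not yet bound to Cu2 at the start, and its approach is part of the climb. The complex was computed as a singlet at all three points.

A: The forecaster had the drawing, the kind of step, the method and a note on the starting form, and no number. The forecaster reasoned that the anionic amide nitrogen N4 pushed density into the filled metal orbitals and helped them donate into the antibonding orbital of C1-Br3. It judged the tightly held d shell of copper a costly obstacle, with the electron-poor pyridine ring at C1 helping only somewhat and the amino substituent giving a little donation back. It expected a concerted saddle point, with the bipyridine bending and the amide moving away from linearity with the chelate at a price in strain. It reasoned that weak contacts from the free secondary amine and the ring nitrogen might stabilise the starting complex and slightly raise the barrier. It judged the product a crowded species whose new Cu2-C1 and Cu2-Br3 bonds did not fully repay the lost C1-Br3 bond, which made the step uphill. Because the step ran uphill, it expected a late saddle point, with Cu2-C1 nearly formed.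

B: OrbMol v2 was fitted to ωB97M-V/def2-TZVPD, and a small network taught at this level on similar steps corrected its electronic energies. Zero-point energy is left out of the electronic energies. Numbers mean gas-phase electronic energy, measured from the first minimum. This step carries a 33.0 kcal/mol barrier. The barrier counts from a single conformer and arrangement of the partners, and a lower one may exist. The end lies 26.6 kcal/mol above the start, which leaves a return barrier of 6.4 kcal/mol.

A: On the barrier the forecaster named 30.0 kcal/mol, which is 3.0 kcal/mol too low. The guess for the end minus the start, 13.0 kcal/mol, lay 13.6 kcal/mol too low.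

B: Geometry now. In the reactant form C1-Br3 is 1.90 Å, at the saddle point 2.28 Å, in the product form 2.92 Å. For C1-Br3 in the transition state the guess stood at 2.20 Å, 0.08 Å too short.

A: Then the metal. At the transition state Cu2-C1 is 2.03 Å, in the product form 1.90 Å. The guess for Cu2-C1 at the transition state, 1.98 Å, turned out 0.05 Å too short. At the saddle point Cu2-Br3 is 2.36 Å, in the product form 2.31 Å.

B: At the transition state the angle C1-Cu2-Br3 is 62°, in the product form 87°. The angle N4-Cu2-C1 moves from 91° at the saddle to 84° in the product form. Cu2-N4 runs from 1.96 Å at the saddle to 1.88 Å in the product form. Copper holds one nitrogen of the chelating ligand only loosely at the end of this step.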